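Bonds to make and break in `C[O:2][CH:6](O)/[C:7](N)=[CH:5]\C>>C[O:2][CH:5](C)/[C:7](N)=[CH:6]/O`: C5-O2 forms, C6-O2 breaks. The steps classed with this one are steps that start from one molecule, taken from two public data sets and computed anew; they share one pattern of bonds with it: a carbon-oxygen bond forms, a carbon-oxygen bond breaks, a carbon-carbon single bond becomes a double bond and a carbon-carbon double bond becomes a single bond. The sorting looks at the changing bonds and at which of them share an atom, at nothing beyond in the molecule; the members hold up to 10 non-hydrogen atoms.

The reactant is a neutral open-chain molecule whose carbon chain runs C6, C7, C5 and ends in a methyl group on C5. C6 is a hemiacetal carbon: it bears one hydrogen, a hydroxyl group and O2, the oxygen of a methoxy group. C7 stands between C6 and C5 and bears an amino group and no hydrogen. The double bond of the reactant joins C7 to C5, giving an enamine unit. C5 bears one hydrogen and the methyl group of the chain end. O2 takes its own methyl group along from C6 to C5. Along the chain, C7-C5 drops to a single bond and C6-C7 rises to a double bond. The reacting atoms are O2, C5, C6 and C7, and at the saddle point they form a ring of four atoms. New in the product `C[O:2][CH:5](C)/[C:7](N)=[CH:6]/O` is an enol: the C6-C7 double bond, with one hydrogen and the hydroxyl group on C6. C5 now bears the methoxy group next to its hydrogen and methyl group.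

Gas phase, electronic energies, barriers from the minimum at the reactant end of the path; the geometries come from B3LYP-D3(BJ)/def2-SVP. This step's barrier is 63.2 kcal/mol at B3LYP/def2-SVP and 63.0 kcal/mol at B3LYP-D3(BJ)/def2-SVP: it moves by -0.2 kcal/mol. For that change the class's median is -0.4 kcal/mol over 302 steps computed alike; eight of ten lie between -1.1 kcal/mol and +0.2 kcal/mol; this step lies inside that span. A small median move, -0.4 kcal/mol: the allowance is what to mind; what carries over to a next step computed alike is the barrier at B3LYP/def2-SVP plus the class's median, with an allowance of 0.7 kcal/mol, as an estimate of the barrier at B3LYP-D3(BJ)/def2-SVP: in the class itself that held for eight of ten or more of the steps. For this step the sum of 63.2 kcal/mol and the median is 62.8 kcal/mol; the barrier at B3LYP-D3(BJ)/def2-SVP is 63.0 kcal/mol, 0.2 kcal/mol away, within the allowance; without the median the distance is 0.2 kcal/mol. This step is itself among the 302 steps counted.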